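A methoxy group and a trifluoromethoxymethyl group sit on the one ring carbon of the reactant: `C[O:7][C@@:1]1(COC(F)(F)F)[N:9]=[N:4]1>>C[O:7][C:1]COC(F)(F)F.[N:9]#[N:4]`. The step drawn here, read from left to right, is a loss of dinitrogen from a diazirine to a carbene.

Which atoms make up the ring of the reactant? There are three: C1, N9 and N4. C1 is bonded to both nitrogens, and N9 and N4 are joined to each other by a double bond. The ring is three-membered, and neither nitrogen carries a substituent.

What else does C1 bear? C1 has four single bonds and no hydrogen. Two of its bonds are the ring bonds to N9 and N4, the third goes to O7, and the fourth goes to the methylene carbon of the side chain. O7 carries a methyl group. The methylene carbon is bonded to an ether oxygen, which lies two bonds from C1, and that oxygen bears the trifluoromethyl group.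

Which bonds must change as drawn? C1-N9 breaks and C1-N4 breaks, in the same step. Both bonds that tie the nitrogens to carbon are lost, and N9-N4 rises to a triple bond. No bond forms between atoms that were apart in the reactant.

Which parts stand unchanged on both sides? The methyl group on O7, the methylene carbon, the ether oxygen and the trifluoromethyl group are drawn alike in reactant and product. No atom carries a formal charge on either side.

What is new in the products? The ring is gone, and two molecules stand where there was one: dinitrogen, `N#N`, and the carbene, `C[O:7][C:1]COC(F)(F)F`. C1 now bears two substituents, O7 and the methylene carbon.

In this class one molecule passes through the saddle point; level, geometries and harmonic frequencies: B3LYP-D3(BJ)/def2-SVP; an ideal gas, 298.15 K, 1 atm; barriers count from the reactant at its lowest located minimum.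

The Gibbs free energy of activation is the electronic barrier plus the changes in zero-point energy and thermal enthalpy, plus the entropy term, which is minus the temperature times the change in entropy.

24.3 kcal/mol in electronic energy, 23.1 kcal/mol in free energy: a correction of -1.2 kcal/mol.

In the 53 reactions counted for this class the median correction is -2.1 kcal/mol, four in five from -2.8 kcal/mol to -1.3 kcal/mol; here it lies over that range.

A margin of 0.8 kcal/mol around the electronic barrier less 2.1 kcal/mol took in at least four in five of these reactions: keep it for a further reaction.

Here: 24.3 kcal/mol less 2.1 kcal/mol leaves 22.2 kcal/mol, against 23.1 kcal/mol computed: 0.9 kcal/mol apart, outside the margin.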